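We start from what is on the board: `C[C:3](=[O:8])/[CH:1]=[C:7](/c1cccc(C#N)c1)[CH3:4]>>C/[C:3]([OH:8])=[CH:1]/[C:7](c1cccc(C#N)c1)=[CH2:4]`. C3 carries a methyl group and the carbonyl oxygen O8. C1 is the vinylic carbon between C3 and C7, and C7 carries the aryl ring with its cyano group, along with the methyl carbon C4. Reading along the chain, we pass O8, C3, C1, C7 and C4, and H4 sits at the far end on C4.

Comparing the two sides, the H4-O8 bond forms and the H4-C4 bond breaks. C4-C7 rises to a double bond and C1-C3 rises to a double bond, while C7-C1 drops to a single bond and C3-O8 drops to a single bond. The step drawn here, read from left to right, is a [1,5] sigmatropic shift of hydrogen from a methyl group, cis to the carbonyl group, to the oxygen of an enone or enal, giving a dienol.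

We have one set of geometries: the saddle point and the minima on both sides are optimised at B3LYP-D3(BJ)/def2-SVP in the gas phase, and every other level here is a single point on those geometries. How high is the barrier for carrying H4 along that chain? How far does the number differ from one level to the next?

One convention for the board: energies are given in electronic energy at B3LYP-D3(BJ)/def2-SVP in the gas phase, unless something else is named, and a barrier is counted from the reactant at its lowest located minimum.

We begin with the shifts. Keeping the functional and taking another basis set, from B3LYP-D3(BJ)/def2-SVP to B3LYP-D3(BJ)/6-31G(d)//B3LYP-D3(BJ)/def2-SVP the barrier, counted from the reactant at its lowest located minimum, rises by 3.5 kcal/mol; both barriers are in electronic energy in the gas phase. Now we take another functional and keep the basis set: from B3LYP-D3(BJ)/def2-SVP to PBE0-D3(BJ)/def2-SVP//B3LYP-D3(BJ)/def2-SVP the barrier, counted from the reactant at its lowest located minimum, falls by 1.7 kcal/mol; both barriers are in electronic energy in the gas phase. With that same functional and another basis set, from B3LYP-D3(BJ)/def2-SVP to PBE0-D3(BJ)/def2-TZVP//B3LYP-D3(BJ)/def2-SVP the barrier, counted from the reactant at its lowest located minimum, falls by 1.2 kcal/mol; both barriers are in electronic energy in the gas phase. Finally we take another functional and another basis set at once: from B3LYP-D3(BJ)/def2-SVP to ωB97X-D/6-311+G(d,p)//B3LYP-D3(BJ)/def2-SVP the barrier, counted from the reactant at its lowest located minimum, rises by 3.2 kcal/mol; both barriers are in electronic energy in the gas phase.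

And the barriers themselves? In the calculation, on the geometries optimised at B3LYP-D3(BJ)/def2-SVP, the saddle point's and those of the minima on both sides, the barrier in electronic energy above the reactant at its lowest located minimum in the gas phase comes to 26.1 kcal/mol at B3LYP-D3(BJ)/def2-SVP, 29.6 kcal/mol at B3LYP-D3(BJ)/6-31G(d), 24.4 kcal/mol at PBE0-D3(BJ)/def2-SVP, 24.9 kcal/mol at PBE0-D3(BJ)/def2-TZVP and 29.3 kcal/mol at ωB97X-D/6-311+G(d,p).

Now the other end of the path, the dienol `C=C(/C=C(/C)O)c1cccc(C#N)c1`. For the geometry's own level we write down a 9.9 kcal/mol reaction energy in electronic energy between the reactant and the product, each at its lowest located minimum at B3LYP-D3(BJ)/def2-SVP in the gas phase. Beside it goes a 14.2 kcal/mol reaction energy in electronic energy between the reactant and the product, each at its lowest located minimum at B3LYP-D3(BJ)/6-31G(d)//B3LYP-D3(BJ)/def2-SVP in the gas phase. The next two entries on the board are a 9.2 kcal/mol reaction energy in electronic energy between the reactant and the product, each at its lowest located minimum at PBE0-D3(BJ)/def2-SVP//B3LYP-D3(BJ)/def2-SVP in the gas phase and an 8.6 kcal/mol reaction energy in electronic energy between the reactant and the product, each at its lowest located minimum at PBE0-D3(BJ)/def2-TZVP//B3LYP-D3(BJ)/def2-SVP in the gas phase. The list closes with a 10.0 kcal/mol reaction energy in electronic energy between the reactant and the product, each at its lowest located minimum at ωB97X-D/6-311+G(d,p)//B3LYP-D3(BJ)/def2-SVP in the gas phase.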